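Let us put the structure on the board, `C1CCN([C:6]([CH2:8][CH2:1][CH:5]=[CH2:7])=[CH2:2])C1`, and begin where the forecaster began. The forecaster reasoned that the six carbons C2, C6, C8, C1, C5 and C7 would act as one cyclic array. The forecaster thought that a product identical to the reactant should leave the two ends of the path level in energy. It reasoned that such a path should have a central transition state.

Then the pyrrolidine nitrogen on C6 came into view. The forecaster pictured a compact saddle point in which C6 would carry unpaired spin. It reasoned that the lone pair on nitrogen should stabilise such a centre, and that both reacting bonds would therefore be short. The forecaster argued that the barrier should come down for the same reason. To the forecaster C2 was the attacking end, so the new bond was expected to be the more advanced and the shorter of the two. The chair arrangement was expected to cost nothing extra.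

Now we read the drawing for ourselves. C1-C8 breaks and C7-C2 forms. C5-C1 rises to a double bond, and C8-C6 rises to a double bond. C7-C5 drops to a single bond, and C6-C2 drops to a single bond. What comes out is `C1CCN([C:6](=[CH2:8])[CH2:2][CH2:7][CH:5]=[CH2:1])C1`, the same molecule with its carbons relabelled.

We turn to the optimised saddle point, where the reacting atoms form a ring of six atoms in a chair. The vibrational analysis there has a single imaginary frequency of 426i cm-1. The question for the new bond is how close its two carbons have come, and the geometry shows a C7-C2 distance of 1.80 Å at the transition state. The forecast of 1.88 Å for C7-C2 is 0.08 Å longer than the calculated value and counts as a hit. For scale, the finished bond has a C7-C2 distance of 1.55 Å at the product end of the path.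

Next we ask about the bond that is given up. It starts with a C1-C8 distance of 1.55 Å at the reactant end of the path. At the top of the path the structure has a C1-C8 distance of 1.81 Å at the transition state. On that stretched bond: the forecast of 1.95 Å for C1-C8 is 0.14 Å longer than the calculated value and counts as a hit.

Lengths are one measure, and bond orders are another. A word on definitions is due here: the bond orders are of Wiberg's kind, in the IAO basis and the charges are IAO charges, at B3LYP-D3(BJ)/def2-SVP. The two sigma bonds appear as C7-C2 with a bond order of 0.67 at the transition state and C1-C8 with a bond order of 0.67. Around the ring, the allyl side has C5-C1 with a bond order of 1.32 and C7-C5 with a bond order of 1.31. The side that carries nitrogen has C8-C6 with a bond order of 1.24 and C6-C2 with a bond order of 1.24. Counted as progress, C7-C2 has covered 68% of the way to its product bond order, while C1-C8 has covered 32% of the way to its product bond order. As for the sequence, along the path C7-C2 changes before C1-C8, and the path runs in one stage. We also note that on average the two forming and breaking bonds stand at 50% of their change in bond order at the transition state. Where the saddle point sits along the path is then said plainly: the blind forecast that the transition state would be central holds: the saddle point is central.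

What remains on the board is the energy. We write down the convention: energies are given in free energy (low modes after Grimme, 1 atm) at ωB97M-V/def2-TZVP//B3LYP-D3(BJ)/def2-SVP in the gas phase, unless something else is named, and a barrier is counted from the minimum at the reactant end of the path. The two ends of the path are joined by a reaction energy of -0.1 kcal/mol in free energy (low modes after Grimme, 1 atm) between the minima at the two ends of the path at ωB97M-V/def2-TZVP//B3LYP-D3(BJ)/def2-SVP in the gas phase. The climb from the reactant minimum to the chair is a barrier in free energy (low modes after Grimme, 1 atm) above the minimum at the reactant end of the path at ωB97M-V/def2-TZVP//B3LYP-D3(BJ)/def2-SVP in the gas phase that comes to 37.5 kcal/mol. The blind forecast of 27.0 kcal/mol for the barrier in free energy (low modes after Grimme, 1 atm) above the minimum at the reactant end of the path at ωB97M-V/def2-TZVP//B3LYP-D3(BJ)/def2-SVP in the gas phase lies 10.5 kcal/mol under the calculated value.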